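Which bonds have to be made and broken, by their atom labels, in `Fc1ccc([C:3]#[N+:2][O-:8])cc1.C1CC1[C:6]#[CH:5]>>Fc1ccc(-[c:3]2[n:2][o:8][c:6](C3CC3)[cH:5]2)cc1`? As drawn, from left to right, this step is a 1,3-dipolar cycloaddition of a nitrile oxide to an alkyne.

C3-C5 and O8-C6 are the new bonds on the product side. Each joins one end of the chain C3, N2, O8 to one end of the alkyne unit C5, C6.

Which end of the alkyne is bonded to which end of the chain? O8 is bonded to C6, the alkyne carbon that bears the cyclopropyl ring. C3 is bonded to C5, the alkyne carbon that bears a hydrogen.

What is gone from the left side? Two triple bonds are gone. C3-N2 is drawn triple in the nitrile oxide and double in the product, and C5-C6 is drawn triple in the alkyne and double in the product. No atom is lost, and the two molecules give one.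

What are the two molecules on the left? The first is a nitrile oxide whose carbon, C3, carries a benzene ring with a fluorine para to C3. It has a formal positive charge on N2 and a formal negative charge on O8. The second is a terminal alkyne with a cyclopropyl ring on C6.

What is the molecule on the right? It is an isoxazole, a five-membered ring of C3, N2, O8, C6 and C5, with N2 and O8 as neighbours and no formal charges. C5 lies between C3 and C6.

All energies are electronic energies in the gas phase; both levels are run on one set of geometries, from B3LYP-D3(BJ)/def2-SVP; by reaction energy is meant the difference between the separate, relaxed molecules of the two sides. At M06-2X/def2-TZVP this step's reaction energy is -81.9 kcal/mol; at ωB97M-V/def2-TZVP it is -86.7 kcal/mol: a shift of -4.8 kcal/mol. Among the 231 steps counted for this class, shifts run from -5.4 kcal/mol to -3.9 kcal/mol in eight cases of ten, with a median of -4.8 kcal/mol; among those counted, this step lies inside that span. On a further step of the class, the reaction energy at ωB97M-V/def2-TZVP is estimated as the one at M06-2X/def2-TZVP less 4.8 kcal/mol, allowing 0.9 kcal/mol (how far the span above reaches from its median); that margin is on the change of level alone. On this step -81.9 kcal/mol less 4.8 kcal/mol gives -86.7 kcal/mol, which is the value computed at ωB97M-V/def2-TZVP to the tenth.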